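`C[C:3]1=[C:5](C2CCCC2)[CH2:8][C:1](=[O:7])[CH2:9]1>>C[C:3]([C:5](C1CCCC1)=[CH2:8])=[CH2:9].[C-:1]#[O+:7]`

`C[C:3]1=[C:5](F)[CH2:8][C:1](=[O:7])[CH2:9]1>>C[C:3]([C:5](F)=[CH2:8])=[CH2:9].[C-:1]#[O+:7]`

As drawn, from left to right, either reaction is a cheletropic loss of carbon monoxide from a cyclic ketone to a diene.

What stays the same in the two reactions is the ring and what happens to it. Each reactant is a five-membered cyclic ketone with one carbon-carbon double bond in the ring and a methyl group on one end of that double bond. Going round the ring from the carbonyl carbon C1, the atoms are the methylene carbon C8, then C5, then C3, then the methylene carbon C9, which is bonded to C1; O7 is the carbonyl oxygen, and the methyl group stands on C3. As drawn, C8-C1 and C9-C1 break. C8-C5 and C3-C9 each rise to a double bond, C1-O7 rises to a triple bond, and C5-C3 drops to a single bond. The one group that differs stands on C5: the cyclopentyl member carries a cyclopentyl group there, bonded through one of its ring carbons, and the fluoro member carries a single fluorine atom. C5 is an atom of the ring double bond and is bonded directly to C8, one end of the breaking C8-C1. The products are carbon monoxide, made of C1 and O7, and an open-chain diene with methylene ends at C8 and C9, the methyl group on C3 and the varied group on C5.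

A barrier means, for both members, the height above the reactant at its lowest located minimum; both media use one set of geometries, optimised in the gas phase; every barrier below is an electronic energy at B3LYP-D3(BJ)/def2-SVP; a gap is called only where it is larger than 1.0 kcal/mol. For the cyclopentyl member the barrier in the gas phase is 56.4 kcal/mol, for the fluoro member it is 54.4 kcal/mol; between the two lies a gap of 2.0 kcal/mol, the fluoro member being the lower. The cyclopentyl member's barrier stands at 57.6 kcal/mol and the fluoro member's at 55.5 kcal/mol in a conductor-like polarizable continuum model of toluene; the fluoro member's is the lower by 2.1 kcal/mol. From the gas phase to the conductor-like model of toluene the cyclopentyl member's barrier moves by +1.2 kcal/mol and the fluoro member's by +1.1 kcal/mol; the gap between the two, counted as the fluoro member's barrier less the cyclopentyl member's, changes from -2.0 kcal/mol to -2.1 kcal/mol, by 0.1 kcal/mol. For the 320 pairs counted in this class, which 264 reactions make up, the same change of medium moves a barrier by 1.1 kcal/mol in the median and a pair's gap by 0.1 kcal/mol, sizes without sign; eight of ten gaps move by 0.3 kcal/mol or less; counted over the 131 pairs whose gap is called in the gas phase: the same order in the conductor-like model of toluene in 122, the other order in none, too close to call in 9; this pair is among those counted. As for a further pair of this class, take the gap in the gas phase as the estimate of the gap in the conductor-like model of toluene, usually to within 0.3 kcal/mol; a barrier by itself moves by 1.1 kcal/mol in the median, at least twice as far as a gap (0.1 kcal/mol); none of these numbers says how accurate the continuum model is. Here the gap moves by 0.1 kcal/mol, which is within the allowance of 0.3 kcal/mol; and the order stands: the lower barrier is the fluoro member's in the gas phase and in the conductor-like model of toluene.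

How often such an estimate holds was counted on some computed cases of the class; for further cases it may hold less often.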